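`O[C@@H](COc1cccc2c1CC[C:6]2=[O:5])CN1CCCCC1.[FeH2:7]<-1<-2(<-[P](C(C)C)(C(C)C)CC[NH:1]1CC[P:8]2(C(C)C)C(C)C)<-[C-]#[O+]`

Across the step the side chain of the organic partner stays as drawn, with its aryl ether oxygen, its secondary alcohol and its piperidine ring, and N1-H1 stays on the amine of the metal complex. The partners are an iron dihydride complex and an indanone aryl ether: `O[C@@H](COc1cccc2c1CC[C:6]2=[O:5])CN1CCCCC1.[FeH2:7]<-1<-2(<-[P](C(C)C)(C(C)C)CC[NH:1]1CC[P:8]2(C(C)C)C(C)C)<-[C-]#[O+]>>[FeH+:7]<-1<-2(<-[P:8](C(C)C)(CC[NH:1]2CC[P]1(C(C)C)C(C)C)C(C)C)<-[C-]#[O+].O[C@@H](COc1cccc2c1CC[C@H:6]2[O-:5])CN1CCCCC1`. The change drawn is a hydride transfer from iron to a carbonyl carbon, which gives an ion pair. The iron atom Fe7 carries both H7a and H7b as hydrides, and N1 is bonded to Fe7 as the central atom of its ligand. The ligands of Fe7 at the start include carbon monoxide and an amine pincer with two diisopropylphosphino arms. Behind structures and energies stands a neural network potential, OrbMol v2. The carbonyl carbon C6 belongs to the indanone ring, where it is bonded to an aromatic carbon and to a methylene carbon, and O5 is its oxygen. In the drawing C6-H7a forms while Fe7-H7a breaks. At the end C6 is a stereocentre, with one configuration assigned in the drawing, and the alcohol carbon of the side chain keeps its own configuration.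

How do the partners stand before the hydride moves? At the start the two molecules form a single complex. Does H7a leave the metal entirely? It is not drawn, but at the end H7a is still held by Fe7 as well. What holds the oxygen O5 after the transfer? The step ends at an ion pair, in which O5 is held by H1 on N1. What spin state applies along the step? All three points were computed with paired spins, as a singlet.

No bond lengths are given for the start and the end, as too few were checked. C6-H7a is 1.57 Å in the transition structure, and Fe7-H7a measures 1.67 Å in the transition state. O5-C6 is 1.25 Å at the saddle point, and at the saddle point O5···H1 stands at 1.78 Å. N1-H1 stands at 1.03 Å at the transition state. Fe7-N1 is 2.06 Å at the transition state, and Fe7-P8 is 2.23 Å at the transition state. Fe7-H7b measures 1.53 Å at the transition state.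

OrbMol v2 was fitted to ωB97M-V/def2-TZVPD, and a small network trained at this level on similar steps corrected its electronic energies. The path runs from the uncharged partners to a positively charged iron centre and a negatively charged oxygen O5. The zero is the first minimum, in gas-phase electronic energy. The step passes a saddle point 9.2 kcal/mol above the start. The start is one located arrangement of the partners, in one conformer, which need not be the lowest. The second minimum sits 7.8 kcal/mol above the first. From there the ion pair faces a return barrier of 1.4 kcal/mol. In one direction, forward or back, the barrier lies near the error of the method. The electronic energies contain no zero-point energy, and a hydrogen moves in this step.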